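Bonds to make and break, reading `C[O:2][C:3](C)(C)[CH:4](N)[CH:9](C)O>>C[O:2][CH:4](N)[C:3](C)(C)[CH:9](C)O`: C3-C9 forms, C4-O2 forms, C4-C9 breaks, C3-O2 breaks.

This step is classed by the bonds that change in it: a carbon-carbon bond forms, a carbon-oxygen bond forms, a carbon-carbon bond breaks and a carbon-oxygen bond breaks; the other members are steps that start from one molecule, taken from two public data sets and computed anew, that share this pattern. For the class it counts which bonds change and which of them share an atom, nothing else in the molecule; no member has more than 10 non-hydrogen atoms.

The reactant, `C[O:2][C:3](C)(C)[CH:4](N)[CH:9](C)O`, is an open chain with three neighbouring carbons at its core, C3, C4 and C9, and each of the three bears a heteroatom. It has ten non-hydrogen atoms, no ring and no formal charge. C3 is a quaternary carbon: it carries two methyl groups, the methoxy oxygen O2 and its link to C4. C4, in the middle, carries one hydrogen and a primary amino group, and it is joined to C9. C9, at the far end of the core, carries one hydrogen, a methyl group and a hydroxyl group, which makes it a secondary alcohol carbon.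

The reacting atoms are C3, C4, C9 and O2, and at the saddle point they form a ring of four atoms, running C3, C9, C4, O2.

The product, `C[O:2][CH:4](N)[C:3](C)(C)[CH:9](C)O`, is an isomer of the reactant and is again an open chain. Its new feature is C4, which now bears the amino group, the methoxy oxygen O2 and one hydrogen, with nitrogen and oxygen sharing one carbon. C3 now bears no heteroatom: its two methyl groups remain its only substituents, and it stands between C4 and C9.

The two barriers told here count from the minimum at the reactant end of the path; in this class one molecule passes through the saddle point; all at B3LYP-D3(BJ)/def2-SVP in the gas phase, the geometries and harmonic frequencies too. Zero-point energy is what a molecule's vibrations keep at absolute zero; a barrier takes in its change from starting point to saddle point. With zero-point energy the barrier of this step reads 69.8 kcal/mol, in electronic energy 74.7 kcal/mol: they differ by the correction, -4.9 kcal/mol. The class is counted over 92 steps: their median correction is -4.3 kcal/mol, and four in five of them fall between -5.2 kcal/mol and -3.1 kcal/mol; the step told here lies inside that range. With 4.3 kcal/mol taken off, the electronic barrier met the barrier with zero-point energy within 1.2 kcal/mol in at least four of five counted steps; the same serves for a further step of the class. What the median correction gives here, 70.4 kcal/mol, misses the computed 69.8 kcal/mol by 0.6 kcal/mol: inside the margin.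

How often such an estimate holds was counted on some computed cases of the class; for further cases it may hold less often.

With the geometries unchanged, a better level, ωB97M-V/def2-TZVP, gives this step an electronic barrier of 85.6 kcal/mol.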